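`O=[N+]([O-])c1cccc(-c2cn[c:4]([N:6]=[N+:5]=[N-:9])[n:1]c2)c1`

Which bonds have to be made and broken among N1, C4, N6, N5 and N9 in `O=[N+]([O-])c1cccc(-c2cn[c:4]([N:6]=[N+:5]=[N-:9])[n:1]c2)c1>>O=[N+]([O-])c1cccc(-c2cn[c:4]3[n:6][n:5][n:9][n:1]3c2)c1`? As drawn, from left to right, this step is an azide-tetrazole ring closure.

One bond forms: N1-N9, a new bond between a ring nitrogen and the end nitrogen of the azide chain. No bond between the labelled atoms breaks as drawn, and the atoms N6, N5 and N9 remain linked in a row. C4-N6, a single bond as drawn in the reactant, gains double-bond character. N5-N9 joins the same two atoms on both sides, as part of the chain in the reactant and as part of a ring in the product.

What is the reactant? It is a pyrimidine, a six-membered ring of four carbon atoms and two nitrogen atoms, with an azide group on one carbon and a nitrophenyl group on another. Nothing else enters the step, and reactant and product are isomers.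

Where does the azide group stand? It stands on C4, the ring carbon between the two ring nitrogens. One of these nitrogens is N1; the other carries no label. Along the chain, N6 is the atom bonded to C4, N5 is the middle atom with a formal plus charge, and N9 is the end atom with a formal minus charge.

What do the other reacting atoms bear? N1 carries no substituent, and its two neighbours as drawn are C4 and a ring carbon that bears a hydrogen. N9 has N5 as its one neighbour.

Where is the nitrophenyl group? It stands on the ring carbon opposite C4, joined through a single carbon-carbon bond, and its nitro group is meta to that link. It is the same in reactant and product.

What is the product? It has a five-membered tetrazole ring fused to the six-membered ring. The new ring runs from C4 through N6, N5, N9 and N1 back to C4, and C4 and N1 are the atoms shared by the two rings. N1 now has three neighbours: C4, N9 and the ring carbon. The formal charges on N5 and N9 are gone as drawn, and the nitro group keeps its own.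

Energies are electronic, at B3LYP-D3(BJ)/def2-SVP in the gas phase, counted from the minimum at the reactant end of the path; how far a bond has come means the share made of its change in Wiberg bond order between the path's two ends. 25.3 kcal/mol is the barrier, +7.2 kcal/mol the reaction energy. At the saddle point N1-N9 measures 1.93 Å (bond order 0.48).

At the saddle point the forming bond has come 40% of its way; its class, 382 steps computed alike, has a median of 36%, with eight of ten from 23% to 39%: this step lies at the upper edge of that span, within a point of its end. Up to a reaction energy of +0.9 kcal/mol, their median, these steps make up the half with the lower reaction energies, with saddle points at a median of 25%; the other half at 38%: in this class the bonds have come less far at the saddle points of the steps with the lower reaction energies; this step is of the half with the higher reaction energies. Its class beside two others computed alike, in the order of their median reaction energies; each gives that median and the median of how far the bonds have come at the saddle points: 223 steps of the kind a 1,3-dipolar cycloaddition of a nitrone to an alkyne: -43.3 kcal/mol, 31%; 174 steps of the kind a 6 pi electrocyclic ring closure: -22.7 kcal/mol, 40%; this step's own class, 382 steps: +0.9 kcal/mol, 36%. A next step of this step's class has 13 points to allow for around the class's median: eight of ten or more of its steps keep within that; less far the lower that next step's reaction energy. At the more reliable ωB97M-V/def2-TZVP the median reaction energy for this step's class would be about -5 kcal/mol in place of +0.9 kcal/mol, so over half of the steps counted for it are downhill, not uphill.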